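Student: Which bonds change in `CC(=O)O[CH2:3][CH2:6][O:4][CH:5]=[O:8]>>CC(=O)O[CH:3]=[CH2:6].[O:4]=[CH:5][OH:8]`, and how far apart do its two sides lie?

Tutor: H3-O8 has to be made, and H3-C3 and C6-O4 have to be broken. The step drawn here, read from left to right, is an ester pyrolysis (syn elimination of an acid from a carboxylic or carbonic ester). On the left stands `CC(=O)O[CH2:3][CH2:6][O:4][CH:5]=[O:8]`, a two-carbon chain with an ester at each end: C3 carries the acetate group through its oxygen and also H3, and C6 carries the formate group through O4. In that formate group, C5 bears O8 as its carbonyl oxygen, and O8 is the atom that receives H3. On the right stand two molecules, `[CH2:6]=[CH:3]OC(C)=O`, which is vinyl acetate, and `[O:4]=[CH:5][OH:8]`, which is formic acid. C3-C6 rises to a double bond, and the acetate group sits on C3 of that new alkene. In the formic acid, O4-C5 rises to a double bond and C5-O8 drops to a single bond, with H3 as the acid's hydrogen on O8. At the transition state, the reacting atoms H3, C3, C6, O4, C5 and O8 form a ring of six atoms.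

Both reaction energies are taken between the separate, relaxed molecules of the two sides, the reactant side's energy being taken off the product side's; in this class one molecule becomes two; a single level serves throughout, B3LYP-D3(BJ)/def2-SVP in the gas phase, for geometries and harmonic frequencies too. This step's reaction energy is 19.5 kcal/mol in electronic energy and 15.7 kcal/mol with zero-point energy: a correction of -3.8 kcal/mol. Zero-point energy is what vibrations hold even at absolute zero; one molecule ends as two, so some vibrations have turned into free motion, and the product side holds less zero-point energy. Taking every class together, over 8,144 computed steps in which one molecule becomes two, none larger than 24 non-hydrogen atoms, the middle one of the corrections is -3.8 kcal/mol; four in five stay between -5.0 kcal/mol and -2.4 kcal/mol; without a class to go by, the estimate is the electronic reaction energy less 3.8 kcal/mol, give or take 1.4 kcal/mol. -3.0 kcal/mol is the median correction of 226 counted steps of this one class; four in five of them lie from -3.5 kcal/mol to -2.4 kcal/mol; this step's own correction lies under that range. To estimate the reaction energy with zero-point energy of a further step of this class, take 3.0 kcal/mol off its electronic reaction energy and allow 0.6 kcal/mol (how far that range reaches from its median); such a margin covers the correction alone and says nothing of how accurate either reaction energy is. For this step the coarser estimate, 15.7 kcal/mol, meets the computed value to the tenth. By the class's median, 19.5 kcal/mol less 3.0 kcal/mol, the estimate for this step is 16.5 kcal/mol: a gap of 0.8 kcal/mol to the computed 15.7 kcal/mol, outside the class's margin of 0.6 kcal/mol; the nearer estimate is the coarser one.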